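The bonds to be made and broken are read from the labelled atoms of `C=CC[N+:9](=[CH2:2])[O-:7].COC[CH:8]=[CH2:1]>>C=CC[N:9]1[CH2:2][CH2:1][C@H:8](COC)[O:7]1`. The step drawn here, read from left to right, is a 1,3-dipolar cycloaddition of a nitrone to an alkene. Two bonds form: C2-C1 and O7-C8. Each joins an end of the nitrone to an end of the alkene. In the nitrone, N9 carries the positive formal charge and an allyl group; it is double-bonded to the methylene carbon C2 and single-bonded to O7, which carries the negative formal charge. The alkene partner is allyl methyl ether: its double bond runs from the methylene end C1 to C8, and C8 bears one hydrogen and the methoxymethyl group. C2-N9 drops to a single bond, and C1-C8 drops to a single bond. The product has no formal charge at N9 or O7, and it holds a five-membered isoxazolidine ring in which N9 is bonded to O7 and C2, C2 to C1, C1 to C8, and C8 to O7. C8 is a stereocentre in the product, drawn with one defined configuration. A solvent model enters by single points alone, on the geometries optimised in the gas phase; as its zero a barrier has the separated molecules; barriers are told in electronic energy, at B3LYP-D3(BJ)/def2-SVP. From a conductor-like polarizable continuum model of acetonitrile to the SMD (solvation model based on density) continuum model of acetonitrile this step's barrier goes from 9.6 kcal/mol to 8.9 kcal/mol; that makes a shift of -0.7 kcal/mol. Among the steps counted for the class, 513 in all, eight of ten shifts lie from -1.0 kcal/mol to -0.1 kcal/mol, around a median of -0.6 kcal/mol; this step belongs to those counted and lies within that span. Where a further step of this class comes in, the class's rule gives that step's barrier in the SMD model of acetonitrile as the one in the conductor-like model of acetonitrile less 0.6 kcal/mol; the margin that goes with the estimate is 0.5 kcal/mol, the span's greatest distance from the median; the margin is as wide as the shift scatters in the class and says nothing of a model's accuracy; at 0.5 kcal/mol the margin is over half of the median's 0.6 kcal/mol: the rule says which way the barrier shifts rather than how far. This step's barrier by the rule is 9.6 kcal/mol less 0.6 kcal/mol, which is 9.0 kcal/mol; computed in the SMD model of acetonitrile, the barrier is 8.9 kcal/mol, and that leaves 0.1 kcal/mol, inside the margin; had nothing been taken off, 0.7 kcal/mol would lie between the two. The transition state computed for this step is the endo one.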